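`[H]/N=[CH:9]\[C:2](=O)O.OCC[NH2:6]`

On the imine carbon C9 sit a hydrogen and the carboxyl carbon C2, and the imine nitrogen carries a hydrogen of its own; on the amine nitrogen N6 sit H6, a second hydrogen and a two-carbon chain that ends in a hydroxyl group. The reaction as drawn is `[H]/N=[CH:9]\[C:2](=O)O.OCC[NH2:6]>>[H]/N=[CH:9]\[NH:6]CCO.O=[CH:2]O`. The carbon C2 bears a doubly bonded oxygen and a hydroxyl group on both sides of the arrow, and its remaining partner changes from C9 to the former H6. The carbon C9 keeps its double bond to the imine nitrogen, and its partner changes from C2 to N6. Two bonds form, H6-C2 and N6-C9, and two bonds break, N6-H6 and C2-C9. These four bonds fall into two pairs: N6-C9 and C2-C9 meet at C9, while N6-H6 and H6-C2 meet at H6. No bond of the chain or of its hydroxyl group forms or breaks. The carboxyl group on C9 is exchanged for the amino nitrogen, and the products are `[H]/N=[CH:9]\[NH:6]CCO` and `O=[CH:2]O`. The reacting atoms N6, H6, C2 and C9 form a ring of four atoms in the transition state.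

From these structures the forecaster reasoned that C9 would be electrophilic because the imine nitrogen could accept electron density. The carboxyl group on C9 should add to that character. The path should therefore begin with addition of N6 to C9, which would build up tetrahedral character at C9. Only then would the C2-C9 bond be expected to lengthen. The forecaster argued that C2 would be a poor leaving group as a bare carbanion, so it would need H6 to arrive at almost the same moment. The shift of H6 and the cleavage of C2-C9 were thought to be coupled, and both should come once N6-C9 was mostly formed. The forecaster concluded that N6-C9 would change earlier than C2-C9. The single transition state should then be late, with C2-C9 already stretched and H6 in flight. The forecaster pictured an addition phase and then a phase of cleavage and proton transfer, so it expected a path in two stages. The forecaster reasoned that the barrier would reflect a four-centre transfer of hydrogen and carbon with a poor leaving group and no proton shuttle. The forecaster thought that the carboxyl group would stabilise the negative charge developing on C2 only somewhat.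

For the calculation, energies are given in electronic energy at B3LYP-D3(BJ)/def2-SVP in the gas phase, unless something else is named, and a barrier is counted from the complex of the two partners. As to bonds, the bond orders are of Wiberg's kind, in the IAO basis. Each point of the path below names its energy and then the four bonds in one fixed sequence: H6-C2, N6-C9, N6-H6, C2-C9. On the climb, the eye goes to the ring of four atoms: the distance between N6 and C9, the distance between C2 and C9, and the two contacts of H6. 25% into the stretch of the path in which the bonds change, the electronic energy at B3LYP-D3(BJ)/def2-SVP in the gas phase stands at 51.1 kcal/mol above the complex of the two partners; H6-C2 is 2.66 Å long (bond order 0.00), N6-C9 is 1.98 Å long (0.29), N6-H6 is 1.02 Å long (0.91), C2-C9 is 1.87 Å long (0.74).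

Where on this stretch does the saddle point lie? The transition state lies at 69% of the stretch of the path in which the bonds change. The climb to it comes out as a barrier in electronic energy above the complex of the two partners at B3LYP-D3(BJ)/def2-SVP in the gas phase that comes to 76.0 kcal/mol. Beside it stands a barrier in electronic energy above the complex of the two partners at ωB97M-V/def2-TZVP//B3LYP-D3(BJ)/def2-SVP in the gas phase that comes to 76.3 kcal/mol. The blind forecast of 42.0 kcal/mol for the barrier in electronic energy above the complex of the two partners at B3LYP-D3(BJ)/def2-SVP in the gas phase came out 34.0 kcal/mol too low.

Now the position of the saddle point, read from the bonds. At the transition state, C2-C9 and N6-C9 are about equally far along. At the transition state, N6-C9 is further along than N6-H6, and C2-C9 is further along than H6-C2 at the transition state. The blind forecast that the transition state would be late does not hold: judged by how far the bond changes have come, the transition state is central.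

How do the four bonds run along the whole stretch? N6-C9 reaches half of its change at 49% of the stretch of the path in which the bonds change, and C2-C9 reaches half of its change at 54% of that stretch. For the two bonds at H6, N6-H6 reaches half of its change at 78% of that stretch, and H6-C2 reaches half of its change at 80% of that stretch. Taken pair by pair, along the path N6-C9 changes before N6-H6, and along the path C2-C9 changes before H6-C2. The shift of H6 thus lags further behind the cleavage of C2-C9 than in the forecast, which had the two coming at almost the same moment. Along the path N6-H6 and H6-C2 change together. The blind forecast that N6-C9 would change before C2-C9 along the path stays open: the calculation does not settle it. As for the shape of the path, the forecast that the path would run in two stages does not hold: along the path the bonds change in one stage.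

Past the saddle point, the atom to watch is H6, which passes from N6 to C2. 74% into the stretch of the path in which the bonds change, the electronic energy at B3LYP-D3(BJ)/def2-SVP in the gas phase stands at 74.9 kcal/mol above the complex of the two partners; H6-C2 is 1.83 Å long (bond order 0.21), N6-C9 is 1.56 Å long (0.82), N6-H6 is 1.11 Å long (0.62), C2-C9 is 2.37 Å long (0.19). The point at 74% of that stretch is not the path's end: its energy stands 79.1 kcal/mol above the minimum at the product end of the path. The calculation gives a -4.2 kcal/mol reaction energy in electronic energy between the minima at the two ends of the path at B3LYP-D3(BJ)/def2-SVP in the gas phase.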